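`CC(C)(C)[C:3]1=[CH:5][S:9][C@H:7]1C`

Student: What does swapping the tert-butyl group on C3 for a 4-methoxyphenyl group do to this ring opening?

Tutor: Start with what stays the same. Both reactants hold a four-membered ring with one sulfur atom in it. The ring runs S9, C5, C3, C7; C3 and C5 share the double bond, and C7 carries a methyl group. The tert-butyl member is drawn as `CC(C)(C)[C:3]1=[CH:5][S:9][C@H:7]1C>>CC(C)(C)/[C:3](=[CH:7]\C)[CH:5]=[S:9]`, and the 4-methoxyphenyl member as `COc1ccc([C:3]2=[CH:5][S:9][C@@H:7]2C)cc1>>COc1ccc(/[C:3]([CH:5]=[S:9])=[CH:7]\C)cc1`. In each, S9-C7 breaks. As drawn, C3-C7 rises to a double bond, S9-C5 rises to a double bond, and C5-C3 drops to a single bond.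

Only the group on C3 differs. In one member C3 bears a tert-butyl group, a carbon with three methyl groups on it; in the other it bears a phenyl ring with a methoxy group on the ring carbon opposite C3. C3 keeps its neighbours, and it stands next to C7, the carbon that loses S9.

So three questions are open. How high is the barrier with each group? How far has the breaking bond come at each transition state? Where does each reaction end?

For the energies, the level is ωB97M-V/def2-TZVP//B3LYP-D3(BJ)/def2-SVP in the gas phase, the energies are given in electronic energy and a barrier is counted from the reactant at its lowest located minimum, unless something else is named. Now the barrier itself: going from the 4-methoxyphenyl member to the tert-butyl member raises the barrier in electronic energy above the reactant at its lowest located minimum at ωB97M-V/def2-TZVP//B3LYP-D3(BJ)/def2-SVP in the gas phase by 2.1 kcal/mol, from 27.7 kcal/mol to 29.8 kcal/mol.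

Next, look at each transition state, and take the one bond that breaks, S9-C7. For the change in that bond, by bond order is meant the Wiberg bond order in the IAO basis, at B3LYP-D3(BJ)/def2-SVP. Setting the two members side by side, the share of its change in bond order that S9-C7 has made at the transition state of the 4-methoxyphenyl member, 49%, and that at the transition state of the tert-butyl member, 50%, are about the same. As for the place of the saddle point on the path, the transition state is central in both members.

Then the end of the step, the open thioaldehyde-bearing chain in each case, with C5 double-bonded to S9. Here the reaction energy in electronic energy between the reactant and the product, each at its lowest located minimum at ωB97M-V/def2-TZVP//B3LYP-D3(BJ)/def2-SVP in the gas phase for the tert-butyl member, 6.6 kcal/mol, is higher than that for the 4-methoxyphenyl member, -0.1 kcal/mol.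

And the barriers at the level of the geometries? For these, the barrier in electronic energy above the reactant at its lowest located minimum at B3LYP-D3(BJ)/def2-SVP in the gas phase for the tert-butyl member, 23.8 kcal/mol, is higher than that for the 4-methoxyphenyl member, 22.3 kcal/mol.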